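Start with what the drawing tells you: `N#CC[C:8]#[N+:4][S-:5].CO/[CH:7]=[CH:9]/C=O>>CO[C@@H:7]1[C:8](CC#N)=[N:4][S:5][C@H:9]1C=O`. C8 carries a cyanomethyl group and is bonded to N4, which carries S5. In the other molecule, C7 bears the methoxy group and C9 the formyl group. What is changed? Only the group on C8: the other member has hydrogen there, as in `[CH:8]#[N+:4][S-:5]`. Which bonds form? C8-C7 and S5-C9, closing the ring of the product. C7-C9 drops to a single bond, and C8-N4 drops from a triple to a double bond. The changed group sits right on an atom that gains a bond.

What would you predict from this? The forecaster reasoned that the formyl group would leave its molecule short of electrons, and that the main interaction would run from the filled orbital of the other molecule into the empty orbital of that one. It expected the cyanomethyl group to pull electron density from C8 and weaken that interaction. The forecaster also expected a penalty from the added group at the carbon that must approach C7. The hydrogen member would carry neither penalty. The forecaster concluded that the hydrogen member would have the lower barrier by a clear margin.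

Unless something else is named, an energy here is an electronic energy at ωB97M-V/def2-TZVP on geometries from B3LYP-D3(BJ)/def2-SVP in the gas phase, and a barrier is counted from the separated molecules. The blind forecast that the hydrogen member would have the lower barrier does not hold: the barrier in electronic energy above the separated molecules at ωB97M-V/def2-TZVP//B3LYP-D3(BJ)/def2-SVP in the gas phase for the cyanomethyl member, 7.9 kcal/mol, is lower than that for the hydrogen member, 11.7 kcal/mol. As for the size of the gap, the blind forecast of 2.0 kcal/mol for the gap by which the hydrogen member would lie below the other, both barriers taken in electronic energy above the separated molecules at ωB97M-V/def2-TZVP//B3LYP-D3(BJ)/def2-SVP in the gas phase, came out 5.8 kcal/mol too large. And what does the one group do to the barrier, seen from one member to the other? The barrier in electronic energy above the separated molecules at ωB97M-V/def2-TZVP//B3LYP-D3(BJ)/def2-SVP in the gas phase of the cyanomethyl member lies 3.8 kcal/mol below that of the hydrogen member.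

Now turn to the two transition states. By bond order is meant the Wiberg bond order in the IAO basis, at B3LYP-D3(BJ)/def2-SVP. Where on the path do they stand? The transition state is early in both members. The group sits on C8. The bond to ask about next is C8-C7, and you read it beside S5-C9. At the transition state of the hydrogen member, S5-C9 is less advanced than C8-C7. How do the two members compare, bond by bond? The two members are about the same in the mean share of their change in bond order that the two forming bonds have made, the share of its change in bond order that C8-C7 has made, the share of its change in bond order that S5-C9 has made and the synchronicity, all at the transition state.

And where does the step end? The reaction energy in electronic energy between the separate, relaxed molecules of the two sides at ωB97M-V/def2-TZVP//B3LYP-D3(BJ)/def2-SVP in the gas phase for the cyanomethyl member, -47.4 kcal/mol, is lower than that for the hydrogen member, -41.7 kcal/mol. Finally, what do the barriers look like at the level of the geometries themselves? The barrier in electronic energy above the separated molecules at B3LYP-D3(BJ)/def2-SVP in the gas phase for the hydrogen member, 6.2 kcal/mol, is higher than that for the cyanomethyl member, 2.4 kcal/mol.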